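The dipole `CC(C)[C:2]#[N+:8][O-:4]` carries an isopropyl group on C2, the carbon of its nitrile oxide unit; N8 stands next to C2, and the terminal oxygen O4 stands next to N8. The alkene `C/[CH:1]=[CH:5]/OC` is trans as drawn, with a methoxy group on C5 and a methyl group on C1. Each molecule offers two different ends to the other.

Which end meets which? One pairing joins C2 to C1 and O4 to C5, placing the methoxy-bearing carbon at oxygen: `CC(C)[C:2]#[N+:8][O-:4].CO/[CH:5]=[CH:1]/C>>CO[C@@H:5]1[O:4][N:8]=[C:2](C(C)C)[C@H:1]1C`. The other joins C2 to C5 and O4 to C1, placing the methoxy-bearing carbon at carbon: `CC(C)[C:2]#[N+:8][O-:4].CO/[CH:5]=[CH:1]/C>>CO[C@H:5]1[C:2](C(C)C)=[N:8][O:4][C@@H:1]1C`. On each path two new bonds form, C1-C5 drops to a single bond and C2-N8 drops to a double bond. Each product is a ring of five atoms, `CO[C@@H]1ON=C(C(C)C)[C@H]1C` on the first path and `CO[C@H]1C(C(C)C)=NO[C@@H]1C` on the second.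

What might the structures alone lead one to think? The forecaster reasoned that the methoxy oxygen would push its lone pair into the double bond. It reasoned that the filled orbital of the alkene would then meet the empty orbital of the dipole. It reasoned that density in the filled orbital would pile up on C1. The larger lobe of the empty orbital should sit on C2. The forecaster expected that this overlap would pair C2 with C1 and leave O4 for C5. C5 should also be the carbon best able to carry a developing positive charge. The forecaster judged that the opposite pairing would mismatch both charge and orbital size. The forecaster expected that the methoxy-bearing carbon at oxygen path would have the lower barrier. It guessed a definite figure for the gap between the two barriers.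

Now the energies. What follows is electronic energy at ωB97M-V/def2-TZVP on geometries from B3LYP-D3(BJ)/def2-SVP in the gas phase wherever nothing else is named, with each barrier counted from the separated molecules. The blind forecast that the methoxy-bearing carbon at oxygen path would have the lower barrier holds: the barrier in electronic energy above the separated molecules at ωB97M-V/def2-TZVP//B3LYP-D3(BJ)/def2-SVP in the gas phase on the methoxy-bearing carbon at oxygen path, 13.0 kcal/mol, is lower than that on the methoxy-bearing carbon at carbon path, 17.0 kcal/mol. As to the size of the separation, the blind forecast of 4.0 kcal/mol for the gap by which the methoxy-bearing carbon at oxygen path would lie below the other, both barriers taken in electronic energy above the separated molecules at ωB97M-V/def2-TZVP//B3LYP-D3(BJ)/def2-SVP in the gas phase, came out exactly right, which counts as a hit.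

What do the two saddle points look like? In both the reacting atoms form a ring of five atoms. For the bonds and atoms that come next, bond orders are Wiberg bond orders in the IAO basis and charges are IAO charges, at B3LYP-D3(BJ)/def2-SVP. C2-C1 has made 30% of its change in bond order at the transition state of the methoxy-bearing carbon at oxygen path, and O4-C5 has made 17% of its change in bond order. Turning to the second pairing, C2-C5 has made 35% of its change in bond order at the transition state of the methoxy-bearing carbon at carbon path, and O4-C1 has made 26% of its change in bond order. The transition state is early in both paths.

Put the two paths side by side: the methoxy-bearing carbon at oxygen path is favoured over the methoxy-bearing carbon at carbon path, of the paths computed. In figures, the barrier in electronic energy above the separated molecules at ωB97M-V/def2-TZVP//B3LYP-D3(BJ)/def2-SVP in the gas phase of the methoxy-bearing carbon at oxygen path lies 4.0 kcal/mol below that of the methoxy-bearing carbon at carbon path. The pair of transition states has a second set of barrier values as well: the barrier in electronic energy above the separated molecules at B3LYP-D3(BJ)/def2-SVP in the gas phase on the methoxy-bearing carbon at carbon path, 11.4 kcal/mol, is higher than that on the methoxy-bearing carbon at oxygen path, 8.0 kcal/mol.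

Beyond the barriers stand the two products. The reaction energy in electronic energy between the separate, relaxed molecules of the two sides at ωB97M-V/def2-TZVP//B3LYP-D3(BJ)/def2-SVP in the gas phase on the methoxy-bearing carbon at carbon path, -46.2 kcal/mol, is higher than that on the methoxy-bearing carbon at oxygen path, -53.6 kcal/mol.

The charges at the two transition states remain. On the carbon of the dipole, the charge on C2 at the transition state of the methoxy-bearing carbon at carbon path, 0.02 e, and that at the transition state of the methoxy-bearing carbon at oxygen path, 0.03 e, are about the same. The alkene carbons of the oxygen pairing show C1 with a charge of -0.19 e at the transition state of the methoxy-bearing carbon at oxygen path and C5 with a charge of 0.09 e. Those of the carbon pairing show C1 with a charge of -0.14 e at the transition state of the methoxy-bearing carbon at carbon path and C5 with a charge of 0.04 e. At the terminal atom of the dipole, the charge on O4 at the transition state of the methoxy-bearing carbon at oxygen path, -0.39 e, is more negative than that at the transition state of the methoxy-bearing carbon at carbon path, -0.35 e.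

Does the charge on O4 go along with the barrier here?

In this pair the lower barrier in electronic energy above the separated molecules at ωB97M-V/def2-TZVP//B3LYP-D3(BJ)/def2-SVP in the gas phase goes with the more negative charge on O4 at the transition state.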